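`FC(F)(F)O/[CH:7]=[CH:5]/[CH2:6][O:9][C:3](C(Cl)(Cl)Cl)=[NH:2]`

A trichloromethyl group stands on C3 and a trifluoromethoxy group on C7 in the structures as drawn: `FC(F)(F)O/[CH:7]=[CH:5]/[CH2:6][O:9][C:3](C(Cl)(Cl)Cl)=[NH:2]>>FC(F)(F)O[C@H:7]([NH:2][C:3](C(Cl)(Cl)Cl)=[O:9])[CH:5]=[CH2:6]`. In the reactant, C3 lies between N2 and O9, C6 carries O9, and C7 is the alkene carbon joined to C5 at the far end of the chain.

As drawn, from left to right, this step is a [3,3]-sigmatropic rearrangement of an allylic imidate to an amide (the Overman type).

The new bond N2-C7 forms and the bond O9-C6 breaks. C3-O9 rises to a double bond, N2-C3 drops to a single bond, C5-C7 drops to a single bond, and C6-C5 rises to a double bond. At the saddle point the reacting atoms form a ring of six atoms, in the chair shape.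

The forecaster reasoned that the trichloromethyl group would make the nitrogen less basic and weaken the carbon-oxygen bond that breaks. It expected the oxygen on C7 to aid the attack of nitrogen there. The trifluoromethyl group on that oxygen would damp this donation. Overall the forecaster expected a barrier somewhat lower than for an unsubstituted allyl imidate. For the reaction energy, the forecaster reasoned that the change from imidate to amide would trade a carbon-nitrogen double bond and a carbon-oxygen single bond for a much stronger carbon-oxygen double bond and a carbon-nitrogen single bond. It also thought that the carbon bearing both nitrogen and oxygen would be stabilizing. The step should therefore run downhill.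

How high, then, is the saddle point? Here the level is ωB97M-V/def2-TZVP//B3LYP-D3(BJ)/def2-SVP in the gas phase, energies are told in electronic energy and a barrier is measured from the reactant at its lowest located minimum, save where something else is named. The calculation finds a barrier of 35.0 kcal/mol in electronic energy above the reactant at its lowest located minimum at ωB97M-V/def2-TZVP//B3LYP-D3(BJ)/def2-SVP in the gas phase. The blind forecast of 25.0 kcal/mol for the barrier in electronic energy above the reactant at its lowest located minimum at ωB97M-V/def2-TZVP//B3LYP-D3(BJ)/def2-SVP in the gas phase proved 10.0 kcal/mol too low.

What stands beside that figure depends on the kind of energy. Zero-point energy comes first, with a barrier of 33.4 kcal/mol in electronic energy with zero-point energy above the reactant at its lowest located minimum at ωB97M-V/def2-TZVP//B3LYP-D3(BJ)/def2-SVP in the gas phase. The enthalpy of activation is the difference in enthalpy between the transition state and the reactant, vibrational and thermal terms included. For that quantity the calculation has a barrier of 33.1 kcal/mol in enthalpy above the reactant at its lowest located minimum at ωB97M-V/def2-TZVP//B3LYP-D3(BJ)/def2-SVP in the gas phase. Free energy in the harmonic treatment gives a barrier of 35.3 kcal/mol in free energy (harmonic, 1 atm) above the reactant at its lowest located minimum at ωB97M-V/def2-TZVP//B3LYP-D3(BJ)/def2-SVP in the gas phase. With the low modes treated after Grimme, the calculation shows a barrier of 34.5 kcal/mol in free energy (low modes after Grimme, 1 atm) above the reactant at its lowest located minimum at ωB97M-V/def2-TZVP//B3LYP-D3(BJ)/def2-SVP in the gas phase. Turning to the other standard state, the harmonic treatment has a barrier of 35.3 kcal/mol in free energy (harmonic, 1 M) above the reactant at its lowest located minimum at ωB97M-V/def2-TZVP//B3LYP-D3(BJ)/def2-SVP in the gas phase, and the Grimme treatment has a barrier of 34.5 kcal/mol in free energy (low modes after Grimme, 1 M) above the reactant at its lowest located minimum at ωB97M-V/def2-TZVP//B3LYP-D3(BJ)/def2-SVP in the gas phase.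

The count so far runs from the reactant at its lowest located minimum. The minimum at the reactant end of the path is a starting point of its own, and from there the calculation has a barrier of 35.0 kcal/mol in electronic energy above the minimum at the reactant end of the path at ωB97M-V/def2-TZVP//B3LYP-D3(BJ)/def2-SVP in the gas phase.

Then comes the place where the step leads. The path ends with a -13.6 kcal/mol reaction energy in electronic energy between the minima at the two ends of the path at ωB97M-V/def2-TZVP//B3LYP-D3(BJ)/def2-SVP in the gas phase. The same path shows a -16.0 kcal/mol reaction energy in electronic energy between the minima at the two ends of the path at B3LYP-D3(BJ)/def2-SVP in the gas phase. The two species show a -19.9 kcal/mol reaction energy in electronic energy between the reactant and the product, each at its lowest located minimum at ωB97M-V/def2-TZVP//B3LYP-D3(BJ)/def2-SVP in the gas phase. The blind forecast of -17.0 kcal/mol for the reaction energy in electronic energy between the reactant and the product, each at its lowest located minimum at ωB97M-V/def2-TZVP//B3LYP-D3(BJ)/def2-SVP in the gas phase proved 2.9 kcal/mol too high.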